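`C[C:3](=[O:9])[C:4](C1CCC1)=[C:1]=[O:10].FC(F)(F)[CH:6]=[O:2]`

A methyl group sits on the ketone carbon C3, a cyclobutyl group on the neighbouring carbon C4, and a trifluoromethyl group on the aldehyde carbon C6: `C[C:3](=[O:9])[C:4](C1CCC1)=[C:1]=[O:10].FC(F)(F)[CH:6]=[O:2]>>C[C:3]1=[C:4](C2CCC2)[C:1](=[O:10])[O:2][C@@H:6](C(F)(F)F)[O:9]1`.

As drawn, from left to right, this step is a [4+2] cycloaddition of an alpha-oxoketene with a carbonyl compound to a 1,3-dioxin-4-one.

What are the two molecules on the left? The one with the cyclobutyl group is a ketene, with C1 as its central carbon and O10 as its oxygen, and it also holds a ketone carbonyl, O9-C3. The other is an aldehyde, whose carbonyl is C6-O2 and whose C6 bears one hydrogen. Neither molecule carries a formal charge.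

What stands on the right? One neutral molecule, whose ring has six atoms: C3, C4, C1, O2, C6 and O9.

Which bonds are new? The aldehyde oxygen O2 and the ketene carbon C1 are joined: C1-O2 forms. The ketone oxygen O9 and the aldehyde carbon C6 are joined as well: O9-C6 forms.

Which bonds are gone? No pair of atoms bonded on the left comes apart on the right; what is lost is double-bond character. O9-C3 drops to a single bond, C4-C1 drops to a single bond, and C6-O2 drops to a single bond. C3-C4 rises to a double bond.

What is new at C6? On the right it stands between O2 and O9 as a stereocentre, drawn as one enantiomer.

The two reaction energies told here are taken between the separate, relaxed molecules of the two sides, as the product side's energy less the reactant side's; in this class two molecules become one; everything here is at B3LYP-D3(BJ)/def2-SVP in the gas phase, the geometries and harmonic frequencies too; free energies are for ideal gases at 298.15 K, each species at 1 atm.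

For this step the calculation gives a reaction energy of -36.0 kcal/mol in electronic energy and of -16.0 kcal/mol in free energy: its correction is +20.0 kcal/mol.

By itself the entropy term is +16.4 kcal/mol: of two molecules' translation and rotation only one molecule's is left in the product; zero-point energy and thermal enthalpy make up the other +3.6 kcal/mol of the correction.

Taking every class together, over 22,021 computed steps in which two molecules become one, none larger than 28 non-hydrogen atoms, the median correction is +18.1 kcal/mol, four in five from +16.1 kcal/mol to +19.7 kcal/mol; a step of an unknown class can go by this: add 18.1 kcal/mol to its electronic reaction energy, give or take 2.0 kcal/mol. That margin comes from the classes counted, most of them cycloadditions, and does not hold for every class: many steps that join two molecules add only about 15 kcal/mol.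

Narrowed to this class (473 counted steps) the median correction is +19.7 kcal/mol and four in five fall between +18.8 kcal/mol and +20.5 kcal/mol; this step lies inside that range.

On a further step of the class the estimate of the reaction energy in free energy is its electronic reaction energy plus 19.7 kcal/mol, give or take 0.9 kcal/mol, as far as that range reaches from the median; the two margins come from how far the corrections scatter; the error of the level itself is in neither.

Worked on this step, the rule by the count of molecules gives -17.9 kcal/mol; computed: -16.0 kcal/mol; 1.9 kcal/mol apart, inside the count's margin of 2.0 kcal/mol.

With the class known, -36.0 kcal/mol plus 19.7 kcal/mol comes to -16.3 kcal/mol, which leaves 0.3 kcal/mol to the computed -16.0 kcal/mol, inside the class's margin of 0.9 kcal/mol; on this step the class's rule is the closer of the two.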